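In `C/[CH:4]=[CH:8]/[CH:9]=[CH2:5].CC1(C)CC(C)(C)[C:3]1=[S:1]>>CC1(C)CC(C)(C)[C:3]12[C@H:4](C)[CH:8]=[CH:9][CH2:5][S:1]2`, two bonds have to be made, C4-C3 and C5-S1. As drawn, from left to right, this step is a hetero-Diels-Alder reaction of a diene with a thiocarbonyl compound. Which bonds have to give way? C4-C8 drops to a single bond, C9-C5 drops to a single bond, and C3-S1 drops to a single bond. C8-C9 rises to a double bond, and you will find it as the one double bond of the new ring.

What are you looking at on the left? The diene is a chain of five carbons: C5 is its methylene end, C9 and C8 stand in the middle, and C4 carries a methyl group. The double bond at C4 is drawn trans. The thiocarbonyl compound is a four-membered carbon ring with sulfur S1 double-bonded to ring atom C3. Each ring carbon beside C3 carries two methyl groups, and the fourth ring atom is a methylene carbon.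

And on the right? You have one molecule, with a new six-membered ring made of C3, C4, C8, C9, C5 and S1. C3 belongs to both rings. C4 bears its methyl group and one hydrogen, and it is drawn as a stereocentre. C5 is a methylene carbon bonded to S1.

Each reaction energy is taken between the separate, relaxed molecules of the two sides; one set of geometries, optimised at B3LYP-D3(BJ)/def2-SVP, serves both levels; the comparison is of electronic energies in the gas phase. From M06-2X/def2-TZVP to ωB97M-V/def2-TZVP this step's reaction energy goes from -21.6 kcal/mol to -24.0 kcal/mol; the shift is -2.4 kcal/mol. Within the class, over 160 counted steps, the median shift is -2.8 kcal/mol and eight of ten fall between -4.3 kcal/mol and -1.4 kcal/mol; this step is among those counted and lies inside that span. For a further step of this class, take 2.8 kcal/mol off its reaction energy at M06-2X/def2-TZVP to estimate the one at ωB97M-V/def2-TZVP, with a margin of 1.5 kcal/mol, that span's farthest reach from its median; it is the shift's spread that the margin measures: how near either level comes to the true value is another matter; 1.5 kcal/mol of margin on a median of 2.8 kcal/mol is more than half: what carries to a further step is the direction of the shift more than its size. This step by the rule: -21.6 kcal/mol less 2.8 kcal/mol comes to -24.4 kcal/mol; the calculation at ωB97M-V/def2-TZVP has -24.0 kcal/mol; the difference, 0.4 kcal/mol, is inside the margin; if the 2.8 kcal/mol is left out, the gap comes to 2.4 kcal/mol.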